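`F/[CH:4]=[CH:6]/[CH:2]=[CH:3]/COC/[CH:9]=[CH:1]/F`

C4 and C1 each carry a fluorine atom and one hydrogen atom. C3 and C9 each carry one hydrogen atom and a methylene group, and these two methylene groups are joined through a single oxygen atom. The step as drawn is `F/[CH:4]=[CH:6]/[CH:2]=[CH:3]/COC/[CH:9]=[CH:1]/F>>F[C@H:4]1[CH:6]=[CH:2][C@H:3]2COC[C@H:9]2[C@@H:1]1F`.

The step drawn here, read from left to right, is an intramolecular Diels-Alder reaction.

The reactant has double bonds between C4 and C6, between C2 and C3, and between C9 and C1, with a single bond between C6 and C2. Two bonds form, C4-C1 and C3-C9. C4-C6, C2-C3 and C1-C9 each drop to a single bond, and C6-C2 rises to a double bond. The oxygen link is drawn alike on both sides. The drawn product holds a six-membered ring of carbon atoms fused to a five-membered ring that contains the oxygen atom, and its two fluorine-bearing carbons are neighbours.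

The saddle point and the minima on both sides were optimised at B3LYP-D3(BJ)/def2-SVP, and every other level here is a single point on those geometries. The saddle point is cis: the two rings meet at a reacting carbon-carbon bond, and the two atoms on its carbons that lie in neither ring are on the same side of that bond. How high is the barrier at the geometry's own level? What do the other levels give for the same structures, and how far does each number lie from the first?

Unless the sentence names something else, read every energy as electronic energy at B3LYP-D3(BJ)/def2-SVP in the gas phase and every barrier as measured from the reactant at its lowest located minimum. For the optimised saddle point, the calculation yields a 24.4 kcal/mol barrier above the reactant at its lowest located minimum, in electronic energy at B3LYP-D3(BJ)/def2-SVP in the gas phase. A change of basis set alone gives a 27.4 kcal/mol barrier above the reactant at its lowest located minimum, in electronic energy at B3LYP-D3(BJ)/def2-TZVP//B3LYP-D3(BJ)/def2-SVP in the gas phase. A change of functional on the original basis set gives a 28.3 kcal/mol barrier above the reactant at its lowest located minimum, in electronic energy at ωB97X-D/def2-SVP//B3LYP-D3(BJ)/def2-SVP in the gas phase. The remaining single point, with another functional and another basis set, comes to a 29.4 kcal/mol barrier above the reactant at its lowest located minimum, in electronic energy at ωB97M-V/def2-TZVP//B3LYP-D3(BJ)/def2-SVP in the gas phase.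

The two minima also give the energy of the whole step. The geometry's own level assigns it a -37.6 kcal/mol reaction energy between the reactant and the product, each at its lowest located minimum, in electronic energy at B3LYP-D3(BJ)/def2-SVP in the gas phase. The single point with the changed basis set assigns a -32.6 kcal/mol reaction energy between the reactant and the product, each at its lowest located minimum, in electronic energy at B3LYP-D3(BJ)/def2-TZVP//B3LYP-D3(BJ)/def2-SVP in the gas phase. The change of functional on the original basis set assigns a -45.2 kcal/mol reaction energy between the reactant and the product, each at its lowest located minimum, in electronic energy at ωB97X-D/def2-SVP//B3LYP-D3(BJ)/def2-SVP in the gas phase. The remaining single point assigns a -42.4 kcal/mol reaction energy between the reactant and the product, each at its lowest located minimum, in electronic energy at ωB97M-V/def2-TZVP//B3LYP-D3(BJ)/def2-SVP in the gas phase.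

Each barrier can now be set beside the one at the geometry's own level, in the same order. For the change of basis set, set against B3LYP-D3(BJ)/def2-SVP, B3LYP-D3(BJ)/def2-TZVP//B3LYP-D3(BJ)/def2-SVP raises the barrier, counted from the reactant at its lowest located minimum, by 3.0 kcal/mol; both barriers are in electronic energy in the gas phase. The next single point brings the change of functional: set against B3LYP-D3(BJ)/def2-SVP, ωB97X-D/def2-SVP//B3LYP-D3(BJ)/def2-SVP raises the barrier, counted from the reactant at its lowest located minimum, by 3.9 kcal/mol; both barriers are in electronic energy in the gas phase. For the remaining single point, set against B3LYP-D3(BJ)/def2-SVP, ωB97M-V/def2-TZVP//B3LYP-D3(BJ)/def2-SVP raises the barrier, counted from the reactant at its lowest located minimum, by 5.0 kcal/mol; both barriers are in electronic energy in the gas phase.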